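On seeing the two structures, the forecaster thought of a cycloaddition in which a three-nitrogen unit adds across a carbon-carbon double bond. What does the drawing itself say? Partner A is `[N-:1]=[N+:8]=[N:5]c1ccc(C(F)(F)F)cc1`, which bears N1, N5 and N8, and partner B is `[CH2:2]=[CH:6]C(=O)NC`, which bears C2 and C6. In the product `CNC(=O)[C@@H:6]1[CH2:2][N:5](c2ccc(C(F)(F)F)cc2)[N:8]=[N:1]1` a five-membered ring holds all five labelled atoms. N5 carries the aryl group with its trifluoromethyl substituent, C6 carries the amide group, and C2 is the methylene end. Two new bonds are needed: N5-C2 forms and N1-C6 forms.

How high would the climb be? The forecaster reasoned that the trifluoromethyl group would pull electron density out of the azide and weaken its nucleophilic push. It reasoned that the secondary amide would help the alkene only a little compared with other conjugating groups. The forecaster concluded that a gas-phase addition of this kind should not be fast, and it guessed the barrier accordingly.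

How long would the two forming bonds be at the saddle point? The forecaster argued that the amide carbonyl would leave C2 the electron-poorer and more exposed carbon. It expected N5 to be the nucleophilic end of the azide, so that N5-C2 should be the shorter contact. The forecaster thought that N1-C6 would be the longer one, since C6 bears the conjugating group. Both contacts were expected to stand above their values in the finished ring.

Where on the path would the saddle point lie? The forecaster assumed that the aryl group would slow the reaction and should shift the saddle toward the product, so its guess was a central transition state.

Now to what has to be known, one item at a time. The geometry comes before any energy. At the saddle point the reacting atoms form a ring of five atoms, and the amide carbonyl is s-cis to the reacting C2-C6 double bond. How close has the aryl-bearing nitrogen come to the methylene carbon? The optimised structure has an N5-C2 distance of 2.10 Å at the transition state, against an N5-C2 distance of 1.46 Å at the product end of the path. The blind forecast of 2.10 Å for N5-C2 at the transition state is exactly the calculated value and counts as a hit. And the other contact, between the terminal nitrogen and the amide-bearing carbon? Here the calculation finds an N1-C6 distance of 2.20 Å, against an N1-C6 distance of 1.48 Å at the product end of the path. For this second length, the blind forecast of 2.30 Å for N1-C6 at the transition state is 0.10 Å longer than the calculated value and counts as a hit.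

A distance alone does not tell what the climb costs, and an energy needs a convention. In what follows, barriers are counted from the separated molecules; unless something else is named they are given in electronic energy, in the gas phase, at ωB97M-V/def2-TZVP//B3LYP-D3(BJ)/def2-SVP. What does each molecule pay to reach its shape at the saddle point, and what does their contact return? In the computed breakdown, the 20.0 kcal/mol of electronic energy to distort partner A, the 5.5 kcal/mol of electronic energy to distort partner B and the electronic interaction energy of -15.4 kcal/mol between them add up to the barrier of 10.1 kcal/mol in electronic energy above the separated molecules at B3LYP-D3(BJ)/def2-SVP in the gas phase. What is the height of the saddle point with the other functional and basis? The answer is a 16.1 kcal/mol barrier in electronic energy above the separated molecules at ωB97M-V/def2-TZVP//B3LYP-D3(BJ)/def2-SVP in the gas phase. On the height of the climb, the blind forecast of 22.5 kcal/mol for the barrier in electronic energy above the separated molecules at ωB97M-V/def2-TZVP//B3LYP-D3(BJ)/def2-SVP in the gas phase lies 6.4 kcal/mol over the calculated value. The ring closure ends with a reaction energy of -33.6 kcal/mol in electronic energy between the separate, relaxed molecules of the two sides at ωB97M-V/def2-TZVP//B3LYP-D3(BJ)/def2-SVP in the gas phase.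

The remaining question is how much bonding exists at the saddle point, and that calls for a definition too: the charges are IAO charges and the bond orders are of Wiberg's kind, in the IAO basis, at B3LYP-D3(BJ)/def2-SVP. Among the bonds inside the two molecules, the analysis shows N5-N8 with a bond order of 1.39 at the transition state, N1-N8 with a bond order of 2.12 and C2-C6 with a bond order of 1.53. How much charge passes between the molecules? By the computed charges, partner A has taken up 0.04 e of charge at the transition state. For the two new bonds, N5-C2 stands at 36% of its change in bond order at the transition state, and N1-C6 stands at 33% of its change in bond order. Over the pair, the two forming bonds have made 35% of their change in bond order on average. As to the place of the saddle point on the path, the blind forecast that the transition state would be central does not hold: the transition state is early.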